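Start with the groups you can read off this drawing, `O=[C:7]1[CH:5]=[C:3](Cl)[C@@H:9]1F>>O=[C:7]=[CH:5]/[C:3](Cl)=[CH:9]\F`: C7 carries the carbonyl oxygen, C3 carries a chlorine, and C9 carries a fluorine and a hydrogen. As drawn, from left to right, this step is an electrocyclic ring opening of a cyclobutenone to a vinylketene. What is the molecule on the left? It is a four-membered ring, a cyclic ketone with one ring double bond. The ring runs from the carbonyl carbon C7 through C5 and C3 to C9, and C5 bears one hydrogen. C9 is a stereocentre as drawn. And on the right? You have an open chain of four carbons, with a ketene at the C7 end and a carbon-carbon double bond at the C9 end. Which bond is gone? C7-C9 breaks, and the ring is open. Which bonds change order? C7-C5 rises to a double bond, C3-C9 rises to a double bond, and C5-C3 drops to a single bond. Electronic energies in the gas phase are used throughout; each reaction energy is taken between the reactant and the product, each at its lowest located minimum; both levels are run on one set of geometries, from B3LYP-D3(BJ)/def2-SVP. For this step the calculation gives a reaction energy of -5.4 kcal/mol at B3LYP-D3(BJ)/def2-SVP and of -1.6 kcal/mol at ωB97M-V/def2-TZVP; that is a shift of +3.8 kcal/mol. Among the 919 steps counted for this class, shifts run from +1.2 kcal/mol to +4.1 kcal/mol in eight cases of ten, with a median of +2.6 kcal/mol; this step, one of those counted, lies inside that span. For a further step in this class, the estimate of the reaction energy at ωB97M-V/def2-TZVP is the value at B3LYP-D3(BJ)/def2-SVP plus 2.6 kcal/mol, usually to within 1.5 kcal/mol, as far as that span reaches from the median; the margin is on the shift between the two levels alone, not on how accurate either level is. On this step: -5.4 kcal/mol plus 2.6 kcal/mol gives -2.8 kcal/mol, where ωB97M-V/def2-TZVP gives -1.6 kcal/mol; 1.2 kcal/mol apart, inside the margin.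

How often such an estimate holds was counted on some computed cases of the class; for further cases it may hold less often.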